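What can be trusted before any calculation is the drawing: `C[N:5]([SiH3:8])[C:9](OCC#N)=[O:6]>>C/[N:5]=[C:9](\OCC#N)[O:6][SiH3:8]`. N5 carries a methyl group, the silyl group with Si8, and the carbon C9. C9 in turn holds O6 by a double bond and carries a second oxygen, which leads through a methylene group to the cyano group. On the right of the arrow, Si8 sits on O6 and N5 is doubly bonded to C9. So Si8-O6 forms and Si8-N5 breaks, while N5-C9 rises to a double bond and C9-O6 drops to a single bond.

The step drawn here, read from left to right, is a 1,3-shift of a silyl group from nitrogen to oxygen.

How high is the saddle point between these two ends? And what does its height mean while the kind of energy and the starting point both remain open? A sceptic accepts a barrier only with those choices stated. Barriers are counted from the reactant at its lowest located minimum; unless something else is named they are given in electronic energy, in the gas phase, at ωB97M-V/def2-TZVP//B3LYP-D3(BJ)/def2-SVP. On these terms the calculation finds a 19.4 kcal/mol barrier in electronic energy above the reactant at its lowest located minimum at ωB97M-V/def2-TZVP//B3LYP-D3(BJ)/def2-SVP in the gas phase.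

What do the vibrations do to that figure? Zero-point energy is the vibrational energy that a molecule retains even in its lowest state. Including it leaves an 18.9 kcal/mol barrier in electronic energy with zero-point energy above the reactant at its lowest located minimum at ωB97M-V/def2-TZVP//B3LYP-D3(BJ)/def2-SVP in the gas phase. Going from electronic energy to electronic energy with zero-point energy at B3LYP-D3(BJ)/def2-SVP in the gas phase moves the barrier, counted from the reactant at its lowest located minimum, by 0.4 kcal/mol, which counts as about the same.

Is enthalpy any different? The computed value is an 18.5 kcal/mol barrier in enthalpy above the reactant at its lowest located minimum at ωB97M-V/def2-TZVP//B3LYP-D3(BJ)/def2-SVP in the gas phase. Going from electronic energy to enthalpy at B3LYP-D3(BJ)/def2-SVP in the gas phase moves the barrier, counted from the reactant at its lowest located minimum, by 0.8 kcal/mol, which counts as about the same.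

What of free energy, with every mode taken as harmonic? Here the calculation has a 19.8 kcal/mol barrier in free energy (harmonic, 1 atm) above the reactant at its lowest located minimum at ωB97M-V/def2-TZVP//B3LYP-D3(BJ)/def2-SVP in the gas phase. Do the low modes matter? Their treatment after Grimme yields a 19.5 kcal/mol barrier in free energy (low modes after Grimme, 1 atm) above the reactant at its lowest located minimum at ωB97M-V/def2-TZVP//B3LYP-D3(BJ)/def2-SVP in the gas phase. And the standard state, the remaining choice of this kind? The harmonic treatment then brings a 19.8 kcal/mol barrier in free energy (harmonic, 1 M) above the reactant at its lowest located minimum at ωB97M-V/def2-TZVP//B3LYP-D3(BJ)/def2-SVP in the gas phase. With the low modes after Grimme, the same change brings a 19.5 kcal/mol barrier in free energy (low modes after Grimme, 1 M) above the reactant at its lowest located minimum at ωB97M-V/def2-TZVP//B3LYP-D3(BJ)/def2-SVP in the gas phase.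

From where, though, is all this counted? Each barrier so far starts at the reactant at its lowest located minimum. The path has a minimum of its own at its reactant end, and that is a second possible starting point. Counted from there, the saddle point stands at a 19.5 kcal/mol barrier in electronic energy above the minimum at the reactant end of the path at ωB97M-V/def2-TZVP//B3LYP-D3(BJ)/def2-SVP in the gas phase.

Where does the step lead? The step has an 11.6 kcal/mol reaction energy in electronic energy between the minima at the two ends of the path at ωB97M-V/def2-TZVP//B3LYP-D3(BJ)/def2-SVP in the gas phase. It also shows a 13.0 kcal/mol reaction energy in electronic energy between the minima at the two ends of the path at B3LYP-D3(BJ)/def2-SVP in the gas phase.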